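The forecaster could see the two drawn molecules, the list of bonds that change, and the method by which the answer was to be obtained; no energy, length or bond order of the calculation was available to it. The reaction is `N[C:2](N)=[N:5]O.C[CH:1]=[CH2:6]>>C[C:1]#[CH:6].N[CH:2](N)[NH:5]O`. To fix the names, partner A is `[CH2:6]=[CH:1]C`, which bears C1, H1, C6 and H6, and partner B is `N[C:2](N)=[N:5]O`, which bears C2 and N5. Read from the drawings, two hydrogen atoms pass from one molecule to the other. C1-H1 breaks and H1-C2 forms, C6-H6 breaks and H6-N5 forms. The carbon-carbon double bond of partner A is drawn as a triple bond in the product, and the carbon-nitrogen double bond of partner B is drawn as a single bond. The reacting atoms make up a ring of six atoms.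

From these structures the forecaster reasoned that turning an alkene into an alkyne should be costly. It reasoned that the saturation of a carbon-nitrogen double bond carrying two amino groups would give back only part of that cost. The barrier was expected to lie above the resulting energy difference, since both hydrogen atoms would have to be in transit at once beside a partly made triple bond. The forecaster thought that the amino groups on C2 should make that carbon a reluctant acceptor of H1, which would add to the cost. The forecaster argued that a step of this thermochemistry should have a transition state resembling the products. C1-H1 was therefore expected to be clearly stretched, and H1-C2 was expected to be already fairly short.

The discussion turns to the optimised saddle point, beginning with its geometry. The carbon-to-carbon transfer of H1 is described by an H1-C2 distance of 1.30 Å at the transition state, to be set beside an H1-C2 distance of 1.11 Å at the product end of the path. For this forming bond, the blind forecast of 1.32 Å for H1-C2 at the transition state is 0.02 Å longer than the calculated value and counts as a hit. On the side that H1 leaves, the structure has a C1-H1 distance of 1.39 Å, against a C1-H1 distance of 1.10 Å at the reactant end of the path. The blind forecast of 1.48 Å for C1-H1 at the transition state is 0.09 Å longer than the calculated value and counts as a hit. The other hydrogen is characterised by a C6-H6 distance of 1.58 Å and an H6-N5 distance of 1.16 Å. The stationary point carries a single imaginary frequency of 1240i cm-1.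

How far the bonds have come is a matter of bond orders, and here the charges are IAO charges and the bond orders are of Wiberg's kind, in the IAO basis, at B3LYP-D3(BJ)/def2-SVP. By that count, H1-C2 stands at 56% of its change in bond order at the transition state, and C1-H1 stands at 57% of its change in bond order. For the second hydrogen, C6-H6 stands at 72% of its change in bond order, while H6-N5 stands at 70% of its change in bond order. Over the whole set, the four forming and breaking bonds have made 64% of their change in bond order on average. As to where the saddle point lies on the path, the blind forecast that the transition state would be late holds: the transition state is late.

There remains the energy. As a convention, energies are given in electronic energy at ωB97M-V/def2-TZVP//B3LYP-D3(BJ)/def2-SVP in the gas phase, unless something else is named, and a barrier is counted from the complex of the two partners. The two ends of the path are separated by a reaction energy in electronic energy between the minima at the two ends of the path at ωB97M-V/def2-TZVP//B3LYP-D3(BJ)/def2-SVP in the gas phase that comes to 38.3 kcal/mol. An analysis by fragments is available from the separated molecules: the 84.4 kcal/mol of electronic energy to distort partner A, the 29.7 kcal/mol of electronic energy to distort partner B and the electronic interaction energy of -40.0 kcal/mol between them add up to the barrier of 74.1 kcal/mol in electronic energy above the separated molecules at B3LYP-D3(BJ)/def2-SVP in the gas phase. Counted from the complex, the calculation arrives at an 84.3 kcal/mol barrier in electronic energy above the complex of the two partners at ωB97M-V/def2-TZVP//B3LYP-D3(BJ)/def2-SVP in the gas phase. On the height of the climb, the blind forecast of 60.0 kcal/mol for the barrier in electronic energy above the complex of the two partners at ωB97M-V/def2-TZVP//B3LYP-D3(BJ)/def2-SVP in the gas phase lies 24.3 kcal/mol under the calculated value.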